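How far does the ring bond have to stretch before this ring gives way, and what does the opening cost? Start from the drawing: `C[C@:4]1(F)[CH:8]=[CH:1][C:9]1=O>>C/[C:4](F)=[CH:8]/[CH:1]=[C:9]=O`. The step drawn here, read from left to right, is an electrocyclic ring opening of a cyclobutenone to a vinylketene.

The reactant holds a four-membered ring. Walking round it: C4 bears a methyl group and a fluorine, C8 and C1 are the two ring carbons joined by the drawn double bond, and C9 carries the carbonyl oxygen and closes the ring back onto C4. Comparing the two sides of the arrow, exactly one bond breaks, C9-C4, and no bond forms. The rest is a reshuffling of the drawn double bonds: C8-C4 rises to a double bond, C1-C8 drops to a single bond, and C9-C1 rises to a double bond.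

That leaves a few questions for the saddle point. The breaking bond joins C4, with its two substituents, to the carbonyl carbon C9, and those are the two atoms to watch. How long is C9-C4 there? How far has it gone in bond order, and where do the three reshuffling bonds stand? Does the charge on either end of the breaking bond shift?

On length, the path starts with a C9-C4 distance of 1.58 Å at the reactant end of the path and passes through a C9-C4 distance of 2.10 Å at the transition state. Bond orders are Wiberg bond orders in the IAO basis and charges are IAO charges. For the bond that breaks, the saddle point shows a C9-C4 bond order of 0.40 at the transition state, and C9-C4 has made 58% of its change in bond order. The three neighbours in the reshuffling come out with a C9-C1 bond order of 1.34, a C8-C4 bond order of 1.30 and a C1-C8 bond order of 1.42.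

Now the two ends, atom by atom. The starting ring has 0.35 e on C9 at the reactant end of the path and 0.27 e on C4. The saddle point has 0.38 e on C9 at the transition state and 0.22 e on C4.

Where between reactant and product does this saddle point lie? This is a central transition state. And does anything intervene on the way from ring to open chain? The path runs in one stage.

Now the cost. The level is B3LYP-D3(BJ)/def2-SVP in the gas phase, the energies are given in electronic energy and a barrier is counted from the reactant at its lowest located minimum, unless something else is named. The climb to the saddle point comes out as a 33.1 kcal/mol barrier at B3LYP-D3(BJ)/def2-SVP in the gas phase, in electronic energy, above the reactant at its lowest located minimum. Where does the step end? The open-chain product `C/C(F)=C/C=C=O` stands at a -9.8 kcal/mol reaction energy at B3LYP-D3(BJ)/def2-SVP in the gas phase, in electronic energy, between the reactant and the product, each at its lowest located minimum.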